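Look at the two structures with me, `CC(=O)/[CH:1]=[C:8](\[NH2:7])[C:6]#N` on the left and `CC(=O)[CH:1]([C:6]#N)[C-:8]=[NH2+:7]` on the right, and ask what somebody would think who has nothing but these drawings. The forecaster thought at once of a cyano group walking from one carbon of the double bond to its neighbour. You can read the bookkeeping off the drawings yourself. The cyano carbon C6 sits on C8, the carbon that also bears the amino nitrogen N7. On the other side of the double bond stands C1, which carries the acetyl group and one hydrogen. In the product the bond C1-C6 is new and C8-C6 is lost. C8 is drawn with a negative formal charge and N7 with a positive one.

What did the forecaster make of that product? It reasoned that the carbon left behind would be a two-coordinate carbon helped only by its amino neighbour. The forecaster argued that the starting alkene should lose the conjugation linking the amino, cyano and acetyl groups. The product was therefore expected to lie high above the reactant. From there the forecaster inferred that the transition state would look like the product, that is, late. It pictured C6 bridging the two carbons, and it reasoned that the new bond should already be fairly short while the old bond should be clearly stretched. For the height of the barrier the forecaster thought of other uncatalysed shifts that make such carbon centres, and it guessed a value of that kind.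

Now to the calculation, and geometry comes before energy. The reacting atoms C1, C6 and C8 form a ring of three atoms at the saddle point. How close has C6 come to its new partner? The optimised saddle point has C1-C6 measuring 1.59 Å at the transition state, on the way to C1-C6 measuring 1.46 Å at the product end of the path. On that distance, the blind forecast of 1.80 Å for C1-C6 at the transition state was 0.21 Å too long.

And the bond that has to go? It starts with C8-C6 measuring 1.44 Å at the reactant end of the path, and the saddle point shows C8-C6 measuring 1.64 Å at the transition state. The forecast of 1.98 Å for C8-C6 was 0.34 Å too long.

Lengths are one way to ask how far a bond has come; bond orders are another. A word on terms: by bond order is meant the Wiberg bond order in the IAO basis, by charge the IAO charge, at B3LYP-D3(BJ)/def2-SVP. With that settled, the saddle point carries a bond order of 0.73 for C1-C6 at the transition state and a bond order of 0.65 for C8-C6. Turned into progress, C1-C6 has made 70% of its change in bond order, while C8-C6 has made 40% of its change in bond order. The two bonds that only change their order stand at a bond order of 1.44 for C8-N7 and a bond order of 1.16 for C8-C1. Where does that place the saddle point along the path? In the calculation on average the two forming and breaking bonds stand at 55% of their change in bond order. As to its position, the blind forecast that the transition state would be late does not hold: this is a central transition state.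

That leaves the energies, and you need the convention for them: the level is M06-2X/def2-TZVP//B3LYP-D3(BJ)/def2-SVP in the gas phase and the energies are given in electronic energy, unless something else is named; a barrier is counted from the minimum at the reactant end of the path. The far end of the path comes with a reaction energy in electronic energy between the minima at the two ends of the path at M06-2X/def2-TZVP//B3LYP-D3(BJ)/def2-SVP in the gas phase that comes to 45.1 kcal/mol. How high is the climb to the three-membered arrangement? Two other functionals can be asked on the same geometries. One gives a barrier in electronic energy above the minimum at the reactant end of the path at B3LYP-D3(BJ)/def2-SVP in the gas phase that comes to 75.6 kcal/mol. Another gives a barrier in electronic energy above the minimum at the reactant end of the path at ωB97M-V/def2-TZVP//B3LYP-D3(BJ)/def2-SVP in the gas phase that comes to 75.9 kcal/mol. The computed answer for the shift itself is a barrier in electronic energy above the minimum at the reactant end of the path at M06-2X/def2-TZVP//B3LYP-D3(BJ)/def2-SVP in the gas phase that comes to 75.4 kcal/mol. For this height, the blind forecast of 54.0 kcal/mol for the barrier in electronic energy above the minimum at the reactant end of the path at M06-2X/def2-TZVP//B3LYP-D3(BJ)/def2-SVP in the gas phase was 21.4 kcal/mol too low.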